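Look at what sits on the reacting atoms in `O=C/[CH:6]=[CH:2]/[CH2:9][SiH3:7]>>O=C[C@@H:6]([CH:2]=[CH2:9])[SiH3:7]`: a silyl group, Si7 with its three hydrogens, on the methylene carbon C9, and an aldehyde group on C6. As drawn, from left to right, this step is a 1,3-silyl shift of an allylsilane. What lies between those two carbons? C2 does, a carbon with one hydrogen, joined to C9 by a single bond and to C6 by a double bond. You can read the reactant as a chain: the aldehyde carbon, then C6, C2 and C9, with silicon at the far end. The carbon-carbon double bond stands directly next to the aldehyde group, and C6 and C2 each carry one hydrogen.

Which bonds have to change? Si7-C9 breaks and Si7-C6 forms, so silicon leaves one end of the three-carbon unit and is bound to the other end. C9-C2 rises to a double bond. C2-C6 drops to a single bond. Silicon keeps its three hydrogens, and the aldehyde group is drawn the same on both sides. Reactant and product are isomers: nothing enters and nothing leaves.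

What is new in the product? C6 now bears four different groups, namely hydrogen, the silyl group, the aldehyde group and C2, and it is drawn as a stereocentre with one defined configuration. C9 is now a terminal methylene group, bound to C2 by the new double bond.

Geometries from B3LYP-D3(BJ)/def2-SVP; on them electronic energies in the gas phase, barriers from the reactant at its lowest located minimum. Between M06-2X/def2-TZVP and ωB97M-V/def2-TZVP this step's barrier moves by +2.0 kcal/mol: from 40.8 kcal/mol to 42.8 kcal/mol. Eight of ten of the 138 steps of its class computed alike show a move between +1.1 kcal/mol and +2.0 kcal/mol, with a median of +1.5 kcal/mol: this step lies at the upper edge of that span. For a next step of this class computed alike: add the class's median to the barrier at M06-2X/def2-TZVP and allow for 0.5 kcal/mol: in eight of ten or more of these steps the sum lay that near the barrier at ωB97M-V/def2-TZVP. For this step the sum is 42.3 kcal/mol and the barrier at ωB97M-V/def2-TZVP 42.8 kcal/mol: 0.5 kcal/mol apart, within the allowance; taken as it is, the barrier at M06-2X/def2-TZVP misses that at ωB97M-V/def2-TZVP by 2.0 kcal/mol; this step is one of the 138 steps counted.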